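Trust the drawing for connectivity and for nothing further. The reaction as drawn is `[N-:7]=[N+:2]=[O:8].c1cncc([C:3]#[CH:4])c1>>c1cncc(-[c:3]2[o:8][n:2][n:7][cH:4]2)c1`. As drawn, from left to right, this step is a 1,3-dipolar cycloaddition of nitrous oxide to an alkyne. Start with the alkyne `[CH:4]#[C:3]c1cccnc1`. C3 carries the pyridine ring, attached at a ring carbon that is separated from the ring nitrogen by one carbon. C4, the other carbon of the triple bond, carries a single hydrogen. And the other partner, `[N-:7]=[N+:2]=[O:8]`? It is a chain of three atoms with no substituent at all: N2 in the middle with a formal positive charge, N7 at one end with a formal negative charge, O8 at the other end with none. Which end goes to which carbon? The labels settle that. O8-C3 and N7-C4 are the two bonds that form, so O8 ends up on the carbon bearing the pyridine ring and N7 on the carbon bearing the hydrogen. Read round the ring in `c1cncc(-[c:3]2[cH:4][n:7][n:2][o:8]2)c1`: C3, O8, N2, N7, C4, and back to C3. The formal charges on N2 and N7 are gone from this drawing. The pyridine nitrogen takes part in neither new bond. The drawn product holds a ring of five atoms, with the pyridine ring attached to it by a single bond.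

A drawing stops there. From here on, what follows is electronic energy at B3LYP-D3(BJ)/def2-SVP in the gas phase, with each barrier counted from the complex of the two partners, wherever nothing else is named. Likewise, the bond orders are of Wiberg's kind, in the IAO basis and the charges are IAO charges. Where on the path does the transition state lie? 31% of the stretch of the path in which the bonds change lies before the transition state. How high does that saddle point stand? The calculation gives a barrier that comes to 27.0 kcal/mol in electronic energy above the complex of the two partners at B3LYP-D3(BJ)/def2-SVP in the gas phase. Beside it stands a barrier that comes to 31.4 kcal/mol in electronic energy above the complex of the two partners at ωB97M-V/def2-TZVP//B3LYP-D3(BJ)/def2-SVP in the gas phase. The path has a single stage. Do N7-C4 and O8-C3 change together, or one after the other? Along the path N7-C4 changes before O8-C3. At which place is each of them half changed? N7-C4 is half changed at 45% of the stretch of the path in which the bonds change, and O8-C3 is half changed at 60% of that stretch.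

Now keep an eye on O8 and N7. How close do they stand to C3 and C4 in the middle of the stretch? Once 50% of the stretch of the path in which the bonds change lies behind, the electronic energy at B3LYP-D3(BJ)/def2-SVP in the gas phase has come to 20.1 kcal/mol above the complex of the two partners; O8-C3 measures 2.04 Å (bond order 0.46), N7-C4 measures 1.75 Å (0.73). Do those contacts deserve the name of bonds at the close of the stretch? Once 100% of that stretch lies behind, the energy has come to -32.8 kcal/mol; O8-C3 measures 1.41 Å (bond order 1.08), N7-C4 measures 1.39 Å (1.24). And from the point at 100% of that stretch the energy has 8.6 kcal/mol yet to fall to the minimum at the product end of the path. The step has a reaction energy that comes to -41.4 kcal/mol in electronic energy between the minima at the two ends of the path at B3LYP-D3(BJ)/def2-SVP in the gas phase.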